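`N/[CH:4]=[CH:1]\O.[H]/N=[CH:2]\[NH:9]N`

Three bonds have to be made or broken here, C2-C1, N9-C4 and N9-C2, in the reaction `N/[CH:4]=[CH:1]\O.[H]/N=[CH:2]\[NH:9]N>>[H]/N=[CH:2]\[CH:1](O)[CH:4](N)[NH:9]N`. What changes in this step is this: a carbon-carbon bond forms, a carbon-nitrogen bond forms, a carbon-nitrogen bond breaks and a carbon-carbon double bond becomes a single bond; the class of this step holds steps that start from two molecules, taken from a public data set and computed anew, that share one pattern of such changes with it. Membership goes by the changing bonds and by which of them share an atom, not by what else the molecules bear; the largest member has 10 non-hydrogen atoms.

One molecule is a two-carbon alkene, with C4 and C1 joined by the double bond. C4 carries an amino group and one hydrogen; C1 carries a hydroxyl group and one hydrogen. The other molecule has a single carbon, C2, which bears one hydrogen, a double bond to an imine nitrogen with its own hydrogen, and a single bond to N9. N9 is the inner nitrogen of a hydrazine unit: it carries one hydrogen and a terminal amino group. N9-C2 breaks, and N9 passes from C2 to C4, where N9-C4 forms. In the same step C2-C1 forms and C1-C4 drops to a single bond. At the saddle point the reacting atoms C2, C1, C4 and N9 form a ring of four atoms. The product is an open chain of three carbons, C2, C1 and C4. C1 is now a saturated carbon bearing the hydroxyl group; C4 is a saturated carbon bearing the amino group and, through N9, the hydrazine unit; C2, at the chain end, bears the imine group.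

In this class two molecules meet at the saddle point; level, geometries and harmonic frequencies: B3LYP-D3(BJ)/def2-SVP, gas phase; both barriers count from the separated molecules. To the electronic barrier is added the change in zero-point energy, the energy that a molecule's vibrations keep even at absolute zero. This step's barrier goes from 47.7 kcal/mol in electronic energy to 48.6 kcal/mol with zero-point energy: by +0.9 kcal/mol. Over 210 counted steps of the class: a median correction of +1.1 kcal/mol, +0.3 kcal/mol to +1.9 kcal/mol for four in five; this step's correction lies inside that range. The rule to carry over: electronic barrier plus 1.1 kcal/mol gives the barrier with zero-point energy, within 0.8 kcal/mol for at least four in five counted steps. Applied here the rule yields 48.8 kcal/mol, the calculation 48.6 kcal/mol; that leaves 0.2 kcal/mol, which is inside the margin.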